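What could the forecaster see? It had the drawn structures, the bonds that change, the level and the medium, and it had no number from the calculation. The drawings already settle a good deal. In the reactant, `CC[C:3](=[O:7])/[C:8](=[C:2](/C)[O:9][SiH:1](C)C)C(F)F`, silicon carries one hydrogen and two methyl groups and sits on O9. O9 stands on C2, which bears a methyl group and is double-bonded to C8. C8 bears the difluoromethyl group and is joined to C3, the carbonyl carbon of O7, which bears an ethyl group. In the product, `CC/[C:3]([O:7][SiH:1](C)C)=[C:8](/[C:2](C)=[O:9])C(F)F`, silicon sits on O7 and O9 has become the carbonyl oxygen. O7-Si1 forms and O9-Si1 breaks in the same step, while C3-C8 rises to a double bond and C8-C2 and O7-C3 drop to single bonds. The drawings stay silent on the height of the pass and on the distances at its top.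

The forecaster reasoned that the two oxygens were nearly equivalent, one in an ethyl ketone and the other in the silyl enol ether of a methyl ketone. It expected a step close to neutral, and therefore a central transition state with two silicon-oxygen bonds of similar length. The difluoromethyl group on C8 was thought to make both oxygens less basic and to raise the barrier slightly. That group was expected to affect both sides about equally, without skewing the transition state. The hydrogen on silicon was thought to make silicon more accessible and to lower the barrier. Both distances should be clearly stretched at the top, the breaking bond slightly longer than the forming one, since conjugation was expected to favour the product side marginally; that last inference was mistaken, as by the Hammond postulate a favoured product points to an earlier transition state, not a later one.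

So what has to be known first? The energies come before the geometry, and a convention comes before the energies: the level is ωB97X-D/def2-SVP//B3LYP-D3(BJ)/def2-SVP in the gas phase and the energies are given in free energy (harmonic, 1 atm), unless something else is named; a barrier is counted from the reactant at its lowest located minimum. Between the two ends of the step the calculation places a reaction energy of 0.9 kcal/mol in free energy (harmonic, 1 atm) between the separate, relaxed molecules of the two sides at ωB97X-D/def2-SVP//B3LYP-D3(BJ)/def2-SVP in the gas phase. How high, then, is the pass between them? On the geometries optimised at B3LYP-D3(BJ)/def2-SVP, the saddle point's and those of the minima on both sides, the barrier in free energy (harmonic, 1 atm) above the reactant at its lowest located minimum in the gas phase comes to 7.4 kcal/mol at B3LYP-D3(BJ)/def2-SVP, 7.5 kcal/mol at B3LYP-D3(BJ)/6-31G(d), 10.6 kcal/mol at M06-2X/6-311+G(d,p), 10.3 kcal/mol at ωB97X-D/6-311+G(d,p) and 7.9 kcal/mol at ωB97X-D/def2-SVP. The blind forecast of 21.0 kcal/mol for the barrier in free energy (harmonic, 1 atm) above the reactant at its lowest located minimum at ωB97X-D/def2-SVP//B3LYP-D3(BJ)/def2-SVP in the gas phase lies 13.1 kcal/mol over the calculated value.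

Is this saddle point the silyl transfer itself? It has a single imaginary frequency of 122i cm-1, and of the stretching of the two forming and breaking bonds in the imaginary mode, O7-Si1 makes up 51%. What, then, are the distances? The departing oxygen begins with O9-Si1 at 1.73 Å at the reactant end of the path, and the saddle point has O9-Si1 at 1.91 Å at the transition state. The forecast of 2.25 Å for O9-Si1 is 0.34 Å longer than the calculated value. On the receiving side the saddle point has O7-Si1 at 1.94 Å, and the path ends with O7-Si1 at 1.73 Å at the product end of the path. The blind forecast of 2.20 Å for O7-Si1 at the transition state is 0.26 Å longer than the calculated value. Set side by side, O7-Si1 at the transition state, 1.94 Å, and O9-Si1, 1.91 Å, are about the same.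

Distances alone leave open how far the exchange has come, and for that a measure is needed: by bond order is meant the Wiberg bond order in the IAO basis, by charge the IAO charge, at B3LYP-D3(BJ)/def2-SVP. The two silicon contacts show a bond order of 0.44 for O7-Si1 at the transition state and a bond order of 0.45 for O9-Si1. The carbon frame shows a bond order of 1.27 for C3-C8 and a bond order of 1.34 for C8-C2. The two carbon-oxygen links show a bond order of 1.40 for C2-O9 and a bond order of 1.46 for O7-C3. Measured against the two ends of the path, O7-Si1 stands at 60% of its change in bond order, and O9-Si1 stands at 37% of its change in bond order. On average the two forming and breaking bonds stand at 48% of their change in bond order. The blind forecast that the transition state would be central holds: the transition state is central.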